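`C[C:4](F)=[C:5]=O.COC(=O)OC[CH:2]=[O:8]>>COC(=O)OC[C@H:2]1[C@@:4](C)(F)[C:5](=O)[O:8]1`

`C[C:4](Cl)=[C:5]=O.COC(=O)OC[CH:2]=[O:8]>>COC(=O)OC[C@@H:2]1[C@:4](C)(Cl)[C:5](=O)[O:8]1`

As drawn, from left to right, either reaction is a [2+2] cycloaddition of a ketene with a carbonyl compound to a beta-lactone.

Swap one atom on the ketene and you have the other reaction: the fluoro member has fluorine on C4, the chloro member has chlorine there. Everything else in the starting materials is common to both. In each ketene, C4 also carries a methyl group and is double-bonded to C5, and C5 is double-bonded to its own oxygen. The partner is one aldehyde in both cases: C2 is the aldehyde carbon, double-bonded to O8, and a methylene group links it to the oxygen of a methyl carbonate. In each reaction two bonds form, C4-C2 and C5-O8. C4-C5 drops to a single bond, and so does C2-O8. The changed atom stands directly on C4, a reacting carbon that gains a bond to C2. Each product is a four-membered ring, a beta-lactone. In that ring, C5 is the carbonyl carbon and is bonded to O8. C4 holds the methyl group and the fluorine or chlorine. C2 holds one hydrogen and the side chain with the methyl carbonate, which comes through unchanged.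

One set of geometries, from the gas phase, serves both media; electronic energy and the level B3LYP-D3(BJ)/def2-SVP apply to every barrier here; the zero of both barriers is the separated molecules; a gap is called only where it is larger than 1.0 kcal/mol.

The fluoro member comes to a barrier of 12.7 kcal/mol in the gas phase, the chloro member to one of 18.4 kcal/mol; between the two lies a gap of 5.7 kcal/mol, the fluoro member being the lower.

In a conductor-like polarizable continuum model of acetonitrile, the fluoro member has a barrier of 14.9 kcal/mol and the chloro member one of 19.1 kcal/mol; the gap is 4.2 kcal/mol, and the lower barrier is the fluoro member's.

From the gas phase to the conductor-like model of acetonitrile the fluoro member's barrier moves by +2.2 kcal/mol and the chloro member's by +0.7 kcal/mol; the gap, the chloro member's barrier less the fluoro member's, goes from +5.7 kcal/mol to +4.2 kcal/mol: a move of 1.5 kcal/mol.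

For the 455 pairs counted in this class, which 355 reactions make up, barriers move by 0.9 kcal/mol in the median, gaps by 0.7 kcal/mol, each taken without its sign; in eight of ten pairs the gap moves by 1.5 kcal/mol at most; counted over the 332 pairs whose gap is called in the gas phase: the same order in the conductor-like model of acetonitrile in 306, the other order in 5, too close to call in 21; this pair is among those counted.

If a further pair of this class is in question, carry the gap over from the gas phase to the conductor-like model of acetonitrile unchanged and allow 1.5 kcal/mol, which covers eight cases of ten; against a gap's 0.7 kcal/mol, a barrier's own median move is 0.9 kcal/mol: more, but not twice as much; none of these numbers says how accurate the continuum model is.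

The gap of this pair moves by 1.5 kcal/mol, which lies within the 1.5 kcal/mol that covers eight cases of ten; and the order stands: the lower barrier is the fluoro member's in the gas phase and in the conductor-like model of acetonitrile.

How often such an estimate holds was counted on some computed cases of the class; for further cases it may hold less often.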